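`COB(OC)[C@H:5]1[O:2][O:3][O:4][CH2:6]1`

One ring carbon of the reactant, C5, carries a hydrogen and a boron atom with two methoxy groups on it; its ring neighbour, C6, is a bare methylene end. The step as drawn is `COB(OC)[C@H:5]1[O:2][O:3][O:4][CH2:6]1>>[O:4]=[CH2:6].COB(OC)/[CH:5]=[O+:2]\[O-:3]`. The step drawn here, read from left to right, is a cycloreversion of a primary ozonide to a carbonyl oxide and a carbonyl compound.

The reactant `COB(OC)[C@@H:5]1[CH2:6][O:4][O:3][O:2]1` is a five-membered ring of two carbons and three oxygens in an unbroken row. C5 is bonded to C6 and to O2, C6 is bonded to O4, and O3 is the middle oxygen of the row. The product side has two separate molecules. One is formaldehyde, `[CH2:6]=[O:4]`, made up of C6, O4 and the two hydrogens of the methylene end. The other is the carbonyl oxide `COB(/[CH:5]=[O+:2]\[O-:3])OC`, made up of C5, O2, O3 and the boron group. The C5-C6 bond breaks, and the O3-O4 bond breaks. No new link appears between atoms that were apart in the ring. The C5-O2 bond rises to a double bond, and the O4-C6 bond rises to a double bond. In the carbonyl oxide, O2 carries a formal positive charge and O3 a formal negative charge, while C5 has the boron group and a hydrogen on it.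

All energies are electronic energies in the gas phase; both levels are run on one set of geometries, from B3LYP-D3(BJ)/def2-SVP; a reaction energy is the difference between the separate, relaxed molecules of the two sides. This step's reaction energy is 2.4 kcal/mol at B3LYP-D3(BJ)/def2-SVP and 6.6 kcal/mol at ωB97M-V/def2-TZVP: the reaction energy shifts by +4.2 kcal/mol. For this class (31 counted steps), the same change of level shifts the reaction energy by +3.5 kcal/mol in the median, by +2.5 kcal/mol to +4.1 kcal/mol in eight of ten; this step, one of those counted, lies over that span. For a further step in this class, the reaction energy at ωB97M-V/def2-TZVP is estimated as the one at B3LYP-D3(BJ)/def2-SVP plus 3.5 kcal/mol, usually to within 1.0 kcal/mol, as far as that span reaches from the median; such a margin covers the move from one level to the other and says nothing of the error left at the second. On this step: 2.4 kcal/mol plus 3.5 kcal/mol gives 5.9 kcal/mol; the calculation at ωB97M-V/def2-TZVP has 6.6 kcal/mol, 0.7 kcal/mol away, inside the margin; a step beyond the span's end nearer the median can still lie inside the margin, which is the span's longer side.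

How often such an estimate holds was counted on some computed cases of the class; for further cases it may hold less often.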